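How far along its path does the saddle point of the step `FC(F)(F)[C:9](=[O:8])[N-:5][N+:1]#[C:4]c1ccccc1>>FC(F)(F)[c:9]1[o:8][c:4](-c2ccccc2)[n:1][n:5]1` lie, and where does that place the step among the others of its class?

The step drawn here, read from left to right, is a ring closure of an N-acyl nitrile imine to a 1,3,4-oxadiazole.

The bond to be made is C4-O8: it forms between the carbon at one end of an open chain and the carbonyl oxygen at the other end. Nothing breaks outright, and every atom of the reactant is still there in the product. The other changes are changes of bond order. C9-O8 is the carbonyl double bond of the reactant and drops to a single bond in the product. N5-C9 is a single bond in the reactant and rises to a double bond. C4-N1 is the triple bond of the reactant; with the product written in localised bonds, it is a double bond there.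

The reactant is an open chain of five heavy atoms, in the order O8, C9, N5, N1, C4. N5 carries the formal negative charge and N1 the formal positive charge, and the product carries no formal charge. The nitrogen-nitrogen bond stands in the middle of the chain and remains in the product. The product is a five-membered ring, an oxadiazole. Read round that ring, the atoms run O8, C4, N1, N5, C9.

At the reacting carbons, C9 carries the trifluoromethyl group and C4 carries the phenyl group, and each group stays on its carbon. C9 has the same three neighbours on both sides of the arrow: O8, N5 and the carbon of the trifluoromethyl group. C4 is bound to N1 and the phenyl group in the reactant, and to N1, O8 and the phenyl group in the product. O8 is bound to C9 alone in the reactant and to both C9 and C4 in the product. None of the labelled atoms carries a hydrogen. The phenyl ring and the three fluorine atoms are drawn unchanged on both sides of the arrow.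

At B3LYP-D3(BJ)/def2-SVP in the gas phase: electronic energies, counted from the minimum at the reactant end of the path; a bond's progress is the share made of its change in Wiberg bond order between the path's two ends. 7.6 kcal/mol is the barrier, -28.5 kcal/mol the reaction energy. The saddle point has C4-O8 at 2.29 Å (bond order 0.22). The 44 steps of its class, computed alike, have a median of 16% for how far the forming bond has come at the saddle point, and eight of ten lie between 16% and 17%; here it is 17%: this step lies at the upper edge of that span, within a point of its end. Halved at the median of their reaction energies, -31.9 kcal/mol, these steps show a median of 16% at the saddle points of the more downhill half and of 17% in the other half: within a point of each other: in this class the two halves do not part; this step is of the less downhill half. Three classes, computed alike and ordered by their median reaction energies, each with that median and, behind it, the median of how far the bonds have come at its saddle points: this step's own class, 44 steps: -31.9 kcal/mol, 16%; 68 steps of the kind a [2+2] cycloaddition of two ketenes to a cyclobutane-1,3-dione: -27.8 kcal/mol, 39%; 30 steps of the kind a four-centre elimination of a hydrogen halide: +14.2 kcal/mol, 50%. Within one point of the median of this step's class: there lie eight of ten or more of its steps, and so much a next step of the class has to allow for. This step's reaction energy is better taken from ωB97M-V/def2-TZVP, which on the same geometries gives -37.1 kcal/mol. At ωB97M-V/def2-TZVP the median reaction energy for this step's class would be about -41 kcal/mol in place of -31.9 kcal/mol.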